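If one saddle point can be quoted as several numbers, which one is the barrier of this ring opening?

Let us read the bonds off the step as drawn, `O=[C:8]1[CH:7]=[CH:1][C@H:3]1c1ccncc1>>O=[C:8]=[CH:7]/[CH:1]=[CH:3]\c1ccncc1`. C8-C3 breaks. C8-C7 rises to a double bond, C1-C3 rises to a double bond, and C7-C1 drops to a single bond. The reactant carries a ring of four atoms, and the product has lost it. The six-membered ring with its nitrogen stays as drawn on both sides, and the oxygen stays on the same carbon.

The step drawn here, read from left to right, is an electrocyclic ring opening of a cyclobutenone to a vinylketene.

Between these two structures lies one saddle point, and I want to put two questions to it. How high does it stand above the reactant? And what happens to that height each time we change the kind of energy we count?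

Before any number, the ground rules: the setting, unless another is named: electronic energy, ωB97M-V/def2-TZVP//B3LYP-D3(BJ)/def2-SVP, the gas phase; a barrier is measured from the reactant at its lowest located minimum. Our starting figure is a 27.7 kcal/mol barrier at ωB97M-V/def2-TZVP//B3LYP-D3(BJ)/def2-SVP in the gas phase, in electronic energy, above the reactant at its lowest located minimum.

Now we move from one kind of energy to the next, and each move keeps the same saddle point and the same reactant. What does zero-point energy do? With it the step carries a 26.1 kcal/mol barrier at ωB97M-V/def2-TZVP//B3LYP-D3(BJ)/def2-SVP in the gas phase, in electronic energy with zero-point energy, above the reactant at its lowest located minimum. Counted as a shift, going from electronic energy to electronic energy with zero-point energy at B3LYP-D3(BJ)/def2-SVP in the gas phase lowers the barrier, counted from the reactant at its lowest located minimum, by 1.6 kcal/mol.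

What about enthalpy? Here the step carries a 26.1 kcal/mol barrier at ωB97M-V/def2-TZVP//B3LYP-D3(BJ)/def2-SVP in the gas phase, in enthalpy, above the reactant at its lowest located minimum.

Then comes free energy with every vibration treated as harmonic, which brings us to a 26.6 kcal/mol barrier at ωB97M-V/def2-TZVP//B3LYP-D3(BJ)/def2-SVP in the gas phase, in free energy (harmonic, 1 atm), above the reactant at its lowest located minimum. Read as a shift, going from electronic energy to free energy (harmonic, 1 atm) at B3LYP-D3(BJ)/def2-SVP in the gas phase lowers the barrier, counted from the reactant at its lowest located minimum, by 1.1 kcal/mol.

Grimme's treatment of low modes places each vibration's entropy between that of a harmonic oscillator and that of a free rotor, the softer the vibration the closer to the rotor, while zero-point energy and enthalpy stay harmonic. Under that treatment the step shows a 26.3 kcal/mol barrier at ωB97M-V/def2-TZVP//B3LYP-D3(BJ)/def2-SVP in the gas phase, in free energy (low modes after Grimme, 1 atm), above the reactant at its lowest located minimum.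

One choice remains, the standard state, where the pressure convention gives way to the molar one. The harmonic free energy now shows a 26.6 kcal/mol barrier at ωB97M-V/def2-TZVP//B3LYP-D3(BJ)/def2-SVP in the gas phase, in free energy (harmonic, 1 M), above the reactant at its lowest located minimum. The low-mode version shows a 26.3 kcal/mol barrier at ωB97M-V/def2-TZVP//B3LYP-D3(BJ)/def2-SVP in the gas phase, in free energy (low modes after Grimme, 1 M), above the reactant at its lowest located minimum.

Each of these figures describes the one saddle point.

Where does the step lead, once past it? The geometry level gives a -7.4 kcal/mol reaction energy at B3LYP-D3(BJ)/def2-SVP in the gas phase, in electronic energy, between the minima at the two ends of the path. The calculation closes with a -3.2 kcal/mol reaction energy at ωB97M-V/def2-TZVP//B3LYP-D3(BJ)/def2-SVP in the gas phase, in electronic energy, between the minima at the two ends of the path.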